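Which bonds have to be made and broken, atom label by atom label, in `O=c1o[cH:4][cH:8][cH:7][c:1]1C(F)(F)F.c1ccc([C:2]#[CH:5])nc1>>O=C1O[C@H:4]2[CH:8]=[CH:7][C@:1]1(C(F)(F)F)[CH:5]=[C:2]2c1ccccn1`? As drawn, from left to right, this step is a Diels-Alder reaction of a 2-pyrone with an alkyne.

What are the two molecules? The left-hand molecule is a six-membered ring of five carbons and one oxygen, with a carbonyl group on the carbon next to that oxygen. C1 carries the trifluoromethyl group and is bonded to the carbonyl carbon. C4 carries a hydrogen and is bonded to the ring oxygen. C7 and C8, which link C1 to C4, each carry a hydrogen. The partner is a terminal alkyne: C5 carries a hydrogen, and C2 carries a pyridine ring, attached through the ring carbon next to the nitrogen.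

Which bonds form? Two bonds form, both between carbons: C1-C5 joins one end of the alkyne to the carbon with the trifluoromethyl group, and C4-C2 joins the other end to the carbon with the ring oxygen.

Does anything break? No bond breaks as drawn; the rest is a change of order. C1-C7 drops to a single bond, and C8-C4 drops to a single bond. C7-C8 rises to a double bond. The triple bond C5-C2 drops to a double bond. The carbonyl carbon and the ring oxygen keep their bonds as drawn.

What is new in the product? It is a bridged bicycle with C1 and C4 as bridgeheads, and a new all-carbon ring of six atoms. C1 now bears four carbons and no hydrogen, C4 bears its hydrogen, the ring oxygen and two carbons, and C2 keeps the pyridine ring.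

Geometries from B3LYP-D3(BJ)/def2-SVP; on them electronic energies in the gas phase, barriers from the separated molecules. 23.8 kcal/mol at B3LYP/def2-SVP, 13.9 kcal/mol at B3LYP-D3(BJ)/def2-SVP: this step's barrier moves by -9.9 kcal/mol between the two. Among the 163 steps of its class computed alike the median move is -9.9 kcal/mol; between -11.0 kcal/mol and -8.7 kcal/mol lie eight of ten: this step lies inside that span. In eight of ten or more of these steps the class's median, added to the barrier at B3LYP/def2-SVP, gave the barrier at B3LYP-D3(BJ)/def2-SVP to within 1.2 kcal/mol: on a next step of the class computed alike allow for that much. For this step the sum is 13.9 kcal/mol and the barrier at B3LYP-D3(BJ)/def2-SVP 13.9 kcal/mol: 0.0 kcal/mol apart, within the allowance; without the median added the miss is 9.9 kcal/mol; this step is itself among the 163 steps counted.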